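A: In `C[SiH:8](C)[C@@H:6]1[CH:7]=[CH:2][CH:9]=[C:5]1C(F)(F)F>>C[SiH:8](C)[C@H:7]1[CH:6]=[C:5](C(F)(F)F)[CH:9]=[CH:2]1` the bonds to make and break are both at silicon: Si8-C7 forms and Si8-C6 breaks.

B: Where do those two carbons stand in the ring?

A: C6 and C7 are direct neighbours in the five-membered ring, so the dimethylsilyl group passes from one ring carbon to the next.

B: What does the ring look like on each side?

A: In the reactant C6 is the saturated ring carbon, with the silyl group and one hydrogen on it, and the double bonds are C7-C2 and C9-C5. In the product C7 is the saturated ring carbon, with the silyl group and one hydrogen on it, and the double bonds are C6-C5 and C2-C9.

B: So how many ring bonds change their drawn order?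

A: Four of the five, and the bond joining C6 and C7 is single on both sides.

B: Does a hydrogen have to travel as well?

A: None does: C2, C6, C7 and C9 each keep one hydrogen, and Si8 keeps its hydrogen and both methyl groups.

B: And the trifluoromethyl group?

A: It stays on C5, which is bonded to the silyl-bearing carbon in the reactant; in the product C6 stands between C5 and that carbon.

B: How high is the pass for this shift?

A: Each number in a solvent rests on single points at the gas-phase geometries, in electronic energy at B3LYP-D3(BJ)/def2-SVP, and is set against the gas phase; the barrier is counted from the minimum at the reactant end of the path; up to 0.5 kcal/mol counts as about the same.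

A: In the calculation this silyl shift has a barrier of 14.2 kcal/mol in the gas phase.

B: With the conductor-like model, acetonitrile lowers the barrier by 0.8 kcal/mol; toluene lowers it by 0.4 kcal/mol: the second counts as about the same as in the gas phase.

A: With SMD, acetonitrile lowers the barrier by 0.9 kcal/mol; toluene lowers it by 0.3 kcal/mol: the second counts as about the same as in the gas phase.

B: For each solvent the two continuum models, the conductor-like one and SMD, give barriers within 0.5 kcal/mol of each other.

A: The charges are IAO charges.

B: The labelled atoms are Si8, the silicon, and C2, C5, C6, C7 and C9, the ring carbons as drawn; at them Si8-C7 forms, Si8-C6 breaks, C6-C5 rises to a double bond, C2-C9 rises to a double bond, C7-C2 drops to a single bond and C9-C5 drops to a single bond.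

A: At the transition state the labelled atoms bear about as much charge, signs aside, as at the reactant end of the path.

B: Take 100 steps computed alike whose labelled atoms bear about as much charge, signs aside, at the transition state: acetonitrile in the conductor-like model lowers the barrier in 48 of them, leaves it about the same in 35 and raises it in 17; this step is among the 48 with the lower barrier; in SMD acetonitrile lowers this step's barrier.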